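What path does the step `FC(F)[CH2:4][OH:3].Clc1ccccc1[CH:6]=[O:5]>>FC(F)[CH:4]=[O:3].Clc1ccccc1[CH2:6][OH:5]` follow, and how high is its barrier?

C4 bears the difluoromethyl group, the hydroxyl oxygen O3 and the hydrogen H4, and H3 sits on O3. C6 is the carbonyl carbon of the aldehyde, double-bonded to O5 and joined to a benzene ring whose neighbouring ring position carries a chlorine atom. From the drawing, H4-C4 and O3-H3 break, and H4-C6 and H3-O5 form. C4-O3 rises to a double bond, and C6-O5 drops to a single bond. As drawn, from left to right, this step is an uncatalysed transfer of two hydrogens from an alcohol to a carbonyl group.

From the structures one would expect both hydrogens to move through a single transition state with no intermediate. The forecaster reasoned that the difluoromethyl group should make C4 a poor hydride donor. It reasoned that the aldehyde formed at C4 should be destabilised by that same group. The forecaster argued that C6 would lose its conjugation with the ring. The products should then lie above the reactant complex, and the transition state should be late and product-like. The forecaster thought that a proton move between O3 and O5 should be easy and should make C4 a better hydride donor, so the breaking of O3-H3 should run ahead of the breaking of H4-C4. The forecaster judged that the deactivated C4 and the uphill direction would raise the barrier.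

Now to the path. The setting, unless another is named: electronic energy, B3LYP-D3(BJ)/def2-SVP, the gas phase, with a barrier measured from the complex of the two partners. Bond orders are Wiberg bond orders in the IAO basis and charges are IAO charges. The blind forecast that the path would run in one stage holds: the path has a single stage.

H4-C6 and H3-O5 are the bonds to watch on the climb. The point at 26% of the stretch of the path in which the bonds change has an electronic energy at B3LYP-D3(BJ)/def2-SVP in the gas phase of 23.6 kcal/mol above the complex of the two partners, with 1.59 Å for H4-C6 (bond order 0.17), 1.39 Å for H3-O5 (0.22), 1.15 Å for H4-C4 (0.75), 1.02 Å for O3-H3 (0.65).

Where does the transition state lie? The blind forecast that the transition state would be late does not hold: early or late is judged here by the bond orders: on average the four forming and breaking bonds have come 54% of their way at the transition state (early under 40%, late over 60%), which makes it central; the place on the way, in per cent of the stretch, is a second measure.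

How high is the barrier? The calculation arrives at a barrier of 39.1 kcal/mol at ωB97M-V/def2-TZVP//B3LYP-D3(BJ)/def2-SVP in the gas phase, in electronic energy, above the complex of the two partners. The path itself has a barrier of 34.1 kcal/mol at B3LYP-D3(BJ)/def2-SVP in the gas phase, in electronic energy, above the complex of the two partners. The blind forecast of 40.0 kcal/mol for the barrier in electronic energy above the complex of the two partners at B3LYP-D3(BJ)/def2-SVP in the gas phase proved 5.9 kcal/mol too high.

Do the bonds change together or one after the other? Along the path H3-O5 and H4-C6 change together. For the two breaking bonds, the blind forecast that O3-H3 would change before H4-C4 along the path stays open: the calculation does not settle it.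

On the descent the bonds to look at are H4-C4 and O3-H3. The point at 98% of the stretch of the path in which the bonds change has an electronic energy at B3LYP-D3(BJ)/def2-SVP in the gas phase of 20.2 kcal/mol above the complex of the two partners, with 1.11 Å for H4-C6 (bond order 0.88), 0.97 Å for H3-O5 (0.79), 1.98 Å for H4-C4 (0.05), 1.74 Å for O3-H3 (0.08). At 98% of that stretch the path is not yet at its end: the energy there lies 8.3 kcal/mol above the minimum at the product end of the path. The step has a reaction energy of 11.9 kcal/mol at B3LYP-D3(BJ)/def2-SVP in the gas phase, in electronic energy, between the minima at the two ends of the path.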